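Let us start with what the forecaster could see, and what not. It had the drawn structures, the list of bonds that change, and the question. It had no number from any calculation.

You can read the same things off the drawing. The reactant is `[H]/[N:8]=[CH:3]/[O:9][C:7](=O)[CH3:6]`: an acetyl group whose carbonyl carbon C7 is joined through O9 to the carbon C3, and C3 is doubly bonded to N8. The methyl carbon C6 carries H6. Count round the chain: H6, C6, C7, O9, C3, N8. That makes six atoms, so a ring can close when H6 reaches N8. What must happen? N8-H6 forms. C6-H6 breaks. C7-O9 breaks. C6-C7 rises to a double bond, O9-C3 rises to a double bond, and C3-N8 drops to a single bond. Two molecules leave, `C=C=O` and `NC=O`.

How did the forecaster get from there to its guesses? The forecaster reasoned that the methyl hydrogen next to a carbonyl group should be given up reluctantly. It thought the imine nitrogen would be a mediocre acceptor for that hydrogen. The forecaster argued that a carbon-hydrogen bond and a carbon-oxygen bond would have to be stretched in one and the same event, so it expected a costly climb. On the position of the hydrogen, the forecaster pictured it roughly midway between carbon and nitrogen, but it expected a bias toward the nitrogen side. The forecaster reasoned that the cleavage of the carbon-oxygen bond would trail a little, and it thought that charge building up on the acyl fragment would push the hydrogen across. The forecaster judged that the products would lie somewhat above the reactant and that the character of the two-carbon fragment would have to develop before release, so it expected a late transition state.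

Now to the calculation, geometry before energy. Where is the hydrogen at the saddle point? The calculation gives 1.24 Å for N8-H6 and 1.50 Å for C6-H6 and 1.68 Å for C7-O9 at the transition state. For reference, the path starts with C6-H6 at 1.10 Å at the reactant end of the path and C7-O9 at 1.40 Å, and it finishes with N8-H6 at 1.02 Å at the product end of the path.

How far has each bond gone? One convention is needed here: bond orders are Wiberg bond orders in the IAO basis and charges are IAO charges. By that count, N8-H6 stands at 57% of its change in bond order at the transition state, and C6-H6 stands at 62% of its change in bond order. For the third bond, C7-O9 stands at 43% of its change in bond order. The calculation finds that C6-H6 and N8-H6 are about equally far along at the transition state, and that C6-H6 is further along than C7-O9 at the transition state. Over the whole set, the three forming and breaking bonds have made 54% of their change in bond order on average at the transition state. As for the course of events, along the path the bonds change in one stage.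

What about the charges on the travelling hydrogen and the carbon it leaves? The calculation gives a charge of 0.25 e on H6 at the transition state and a charge of -0.57 e on C6.

Now the energy, and a second convention: unless something else is named, an energy here is an electronic energy at B3LYP-D3(BJ)/def2-SVP in the gas phase, and a barrier is counted from the minimum at the reactant end of the path. How high is the climb? The calculation gives a barrier of 29.8 kcal/mol in electronic energy above the minimum at the reactant end of the path at B3LYP-D3(BJ)/def2-SVP in the gas phase. Across the whole step it gives a reaction energy of 9.5 kcal/mol in electronic energy between the minima at the two ends of the path at B3LYP-D3(BJ)/def2-SVP in the gas phase.

You can now go through the guesses one by one. On the forming bond to nitrogen: the blind forecast of 1.28 Å for N8-H6 at the transition state came out 0.04 Å too long, which counts as a hit. On the breaking bond at the methyl carbon: the forecast of 1.40 Å for C6-H6 came out 0.10 Å too short, which counts as a hit. On the look of the saddle point: the blind forecast that the transition state would be late does not hold: the transition state is central. On the height of the climb: the blind forecast of 44.0 kcal/mol for the barrier in electronic energy above the minimum at the reactant end of the path at B3LYP-D3(BJ)/def2-SVP in the gas phase came out 14.2 kcal/mol too high.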